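A: How high is the barrier in this molecule?

B: Start with the drawing: `c1cc[c:5]([c:6](-[c:9]2[n:1]n(c[c:8]2[CH2:4]NCCN2CCN(C)CC2)-c2ccc(cc2F)F)[cH:2]1)[Cl:3]`. The moving part is the bond C9-C6, which joins the five-membered ring to the six-membered ring bearing chlorine. What happens here is a biaryl-type turn through the plane. Of the four atoms beside the axis, C8 bears a methylene carbon, N1 is bare, C5 bears a chlorine and C2 bears a hydrogen.

A: Which atoms meet as the rings pass through the plane?

B: In the flat form C8 lines up with C2, and N1 with C5. A second flat form, C8 beside C5, was left out.

A: And where do the numbers come from?

B: OrbMol v2 (a neural network potential) produced energies and geometries.

A: First the forecast, made from the drawing alone.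

B: The forecaster took the flat form with chlorine beside N1 and H2 beside the methylene as the less crowded arrangement, since the bulky chlorine stayed away from the methylene. It saw one cost in the repulsion between the chlorine and the nitrogen lone pair, mostly electrostatic and softened as the five-membered ring splayed its outer bonds apart. It saw another cost in H2 pressing on the methylene hydrogens, a moderate clash that the chain could ease by rotating and by bending a little at the ring bonds. It reckoned that regained conjugation between the rings would pay back part of this penalty, which placed the barrier clearly below that of a biphenyl with ortho groups on both sides and well above that of an unhindered biaryl. For the minimum it pictured a strong twist forced by the ortho contacts and held short of perpendicular by weak conjugation. It also thought the amine hydrogen might lean toward the aryl ring or the chlorine, which would favour a large twist a little.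

A: What did the calculation find for the barrier?

B: Energies are gas-phase electronic energy, measured from the first minimum. The path climbs over a barrier of 4.2 kcal/mol. The path was traced from one starting conformer. The guess of 5.5 kcal/mol for the barrier turned out 1.3 kcal/mol too high. End minus start comes to 0.2 kcal/mol, and the two count as level. The potential was trained to match ωB97M-V in def2-TZVPD.

A: What does the geometry do along the way?

B: The twist about C9-C6 reads 3° at the top, against about 55° at the outset and about 55° at the finish. The dihedral angle C8-C9-C6-C5 measures -176° at the top. At the top, where C8 meets C2, H4···H2 is down to 2.06 Å. On the edge where N1 faces C5, the closest contact at the top is N1···Cl3 at 2.87 Å. C9-C6 stays at 1.48 Å throughout. At the outset the angle C9-C6-C5 is 124°, at the top 125°, at the finish 123°. For the twist at the start the guess came to 62°, about 7° too wide.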